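`c1[c:5]([C:2](=[O:7])[NH:3][c:4]2c3cc([N+]([O-])=O)ccc3s[n:6]2)ccnc1OC`

You asked what moves here, and the answer is the bond C2-N3 in this molecule: `c1[c:5]([C:2](=[O:7])[NH:3][c:4]2c3cc([N+]([O-])=O)ccc3s[n:6]2)ccnc1OC`. The motion is a turn around the bond from carbon to nitrogen in an N-aryl amide. C2 carries the carbonyl oxygen O7 and, through C5, a pyridine ring with a methoxy group on it. N3 carries H3 and C4. That carbon belongs to the sulfur-containing ring of a benzisothiazole, where it is bonded to the ring nitrogen N6, and a nitro group sits out on the benzene ring. A neural network potential named OrbMol v2 yielded both energies and geometries.

Before reading any figure, put your questions to the drawing. Which substituent on N3 trades places with which across the carbonyl? How do the substituents on N3 stand at the top of the path? Does C2-N3 stretch on the way up? Does N3 pucker at the top? Do the bonds around C2 take part? Does the ring on N3 sit still while the amide turns? How much energy does the top cost, and is the end level with the start?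

Begin with the exchange on N3. Before the turn C4 stands on the side of O7, and after the turn H3 does. Now read the torsions as a pair, with a label for each substituent on N3. Before the turn the dihedral angle O7-C2-N3-H3 is about -160°, at the transition state 78°, after the turn about 5°. At the saddle point the torsion O7-C2-N3-C4 comes to -60°; it is about -5° before the turn and about -150° after the turn. At the saddle point C4 and H3 straddle the carbonyl plane and lean toward O7. Just one of the two paths over the top was computed.

Next come the bonds and angles, starting with the axis itself. C2-N3 goes from 1.38 Å before the turn to 1.45 Å in the transition structure and to 1.39 Å after the turn. Then look at the nitrogen end of that axis. The sum of the three bond angles at N3 reads about 345° at the transition state, against 355° before the turn and 355° after the turn. The potential aims to copy ωB97M-V/def2-TZVPD. At the carbon end, read the bonds that C2 makes with its other neighbours. Before the turn C2-O7 is 1.21 Å, at the saddle point 1.20 Å, after the turn 1.21 Å, and C2-C5 moves from 1.50 Å through 1.49 Å in the transition state to 1.50 Å. Last in the geometry comes the link from the amide to the benzisothiazole. N3-C4 turns as well on the way. The twist about N3-C4 (zero when flat) moves from about 45° through about 30° in the transition structure to about 20°.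

That leaves the energies. Energies are gas-phase electronic energy, counted from the first minimum, unless noted. The forward passage takes a climb of 13.1 kcal/mol in electronic energy to the saddle point. The path was followed from a single starting conformer. Thermal terms give 12.4 kcal/mol as the free energy of activation at 298 K (Grimme's treatment of low modes). The end state faces a barrier of 9.7 kcal/mol in electronic energy for the way back. The end lies 3.4 kcal/mol above the start in electronic energy, and in free energy at 298 K the end lies at 2.9 kcal/mol against the start.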